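`C[C:2](C)=[C:9](O)/[CH:3]=[C:8](\C)O`

Two methyl groups on C2, a hydroxyl group on C9, a hydrogen on C3, a methyl and a hydroxyl group on C8: that is what you read off the reacting atoms of `C[C:2](C)=[C:9](O)/[CH:3]=[C:8](\C)O>>C[C:2]1(C)[C:9](O)=[CH:3][C@:8]1(C)O`. A carbon-carbon bond forms, a carbon-carbon single bond becomes a double bond and two carbon-carbon double bonds become single bonds: this pattern the step shares with the other members of its class, steps that start from one molecule, all from a public data set, all recomputed alike. Of a structure only the changing bonds, and which of them have an atom in common, decide on membership; 10 non-hydrogen atoms is the largest member's size.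

What are you looking at? One open-chain molecule, a diene with the four carbons C2, C9, C3 and C8 in a row, a double bond at each end of that row and a single bond between C9 and C3. Each hydroxyl group stands on a doubly bonded carbon, C9 inside the row and C8 at its end. Where does the new bond go? Across the two ends of the row: C8-C2 forms. C9-C2 drops to a single bond, C8-C3 drops to a single bond, and C9-C3 rises to a double bond. What do the reacting atoms make at the saddle point? A ring of four atoms. And the product? A ring of four carbons, new in it the bond C8-C2 and the double bond C9-C3. C2 now bears its two methyl groups on a saturated ring carbon, and C8 is a saturated ring carbon with its methyl and hydroxyl groups, a stereocentre as drawn.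

Counted from the minimum at the reactant end of the path: electronic energies, gas phase, geometries from B3LYP-D3(BJ)/def2-SVP throughout. Between M06-2X/def2-TZVP and ωB97M-V/def2-TZVP this step's barrier moves by -1.8 kcal/mol: from 39.9 kcal/mol to 38.1 kcal/mol. Among the 388 steps of its class computed alike the median move is -1.5 kcal/mol; between -1.9 kcal/mol and -1.1 kcal/mol lie eight of ten: this step lies inside that span. Add the class's median to a barrier at M06-2X/def2-TZVP: in eight of ten or more of these steps the sum lay within 0.4 kcal/mol of the barrier at ωB97M-V/def2-TZVP; on a next step of the class allow for as much. For this step the sum of 39.9 kcal/mol and the median is 38.4 kcal/mol; the barrier at ωB97M-V/def2-TZVP is 38.1 kcal/mol, 0.3 kcal/mol away, within the allowance; without the median the distance is 1.8 kcal/mol. This step is itself among the 388 steps counted.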